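`[H]/N=[C:7](/C)[C:2](=C)/[C:5](C)=[N:4]/N`

What changes in this rearrangement when the methyl group on C5 becomes a hydroxy group?

That swap is the single difference between the two structures: the methyl member starts from `[H]/N=C(/C)C(=C)/C(C)=N/N` and the hydroxy member from `[H]/N=C(/C)C(=C)/C(O)=N/N`. Everything else is identical. Let us place the group relative to the reacting atoms. The methyl member's step is `[H]/N=[C:7](/C)[C:2](=C)/[C:5](C)=[N:4]/N>>[H]/N=[C:7](/C)[N:4](N)[C:5](C)=[C:2]=C`, and the hydroxy member has the same step with its own group on C5. C7 moves from C2 to N4: the C2-C7 bond breaks and C7-N4 forms. C5 keeps its three neighbours, and two of those neighbours are C2 and N4, the atoms that exchange C7. Its own bonds change as well: C5-N4 drops to a single bond and C5-C2 rises to a double bond. The varied group therefore sits on a reacting atom, next to both the forming bond and the breaking one.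

Three things are open. How high is the barrier in each member? What do the two transition states look like? Where does each step end?

The barrier is the place to start, and the level is ωB97M-V/def2-TZVP//B3LYP-D3(BJ)/def2-SVP in the gas phase and the energies are given in electronic energy, unless something else is named; a barrier is counted from the minimum at the reactant end of the path. In the calculation, going from the methyl member to the hydroxy member raises the barrier in electronic energy above the minimum at the reactant end of the path at ωB97M-V/def2-TZVP//B3LYP-D3(BJ)/def2-SVP in the gas phase by 2.0 kcal/mol, from 65.7 kcal/mol to 67.7 kcal/mol.

Now the transition states, where the reacting atoms C2, C5, N4 and C7 form a ring of four atoms. For what comes next, the charges are IAO charges and the bond orders are of Wiberg's kind, in the IAO basis, at B3LYP-D3(BJ)/def2-SVP. N4, a neighbour of C5, takes up the new bond. The question there is how C7-N4 stands against C2-C7, the bond on the other neighbour of C5. In the optimised structures, the two members are about the same in the C7-N4 distance, the C2-C7 distance and the charge on C7, all at the transition state. Within each member, at the transition state of the methyl member, C7-N4 is further along than C2-C7, and at the transition state of the hydroxy member, C7-N4 is further along than C2-C7. Along the path, the transition state is central in both members.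

The step ends at `[H]/N=C(/C)N(N)C(C)=C=C` for the methyl member and at `[H]/N=C(/C)N(N)C(O)=C=C` for the hydroxy member. Between those two end points, the reaction energy in electronic energy between the minima at the two ends of the path at ωB97M-V/def2-TZVP//B3LYP-D3(BJ)/def2-SVP in the gas phase for the hydroxy member, 30.2 kcal/mol, is higher than that for the methyl member, 20.8 kcal/mol.

What remains is the charge on the two neighbours of C5. At N4, the charge on N4 at the transition state of the hydroxy member, -0.10 e, is more negative than that at the transition state of the methyl member, -0.02 e. At C2, the charge on C2 at the transition state of the hydroxy member, -0.18 e, is more negative than that at the transition state of the methyl member, -0.13 e.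

Does the charge on C2 at the transition state go along with the barrier in this pair?

In this pair the lower barrier in electronic energy above the minimum at the reactant end of the path at ωB97M-V/def2-TZVP//B3LYP-D3(BJ)/def2-SVP in the gas phase goes with the less negative charge on C2 at the transition state.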